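`[OH+]=C([C:7](F)=[CH2:2])[C:1](C(F)(F)F)=[CH2:3]`

The bonds to be made and altered are C2-C3, C2-C7 and C1-C3, all in the step `[OH+]=C([C:7](F)=[CH2:2])[C:1](C(F)(F)F)=[CH2:3]>>OC1=[C:1](C(F)(F)F)[CH2:3][CH2:2][C+:7]1F`. As drawn, from left to right, this step is a Nazarov cyclisation.

The reactant `[CH2:2]=[C:7](F)C(=[OH+])[C:1](=[CH2:3])C(F)(F)F` is a cation, with its positive charge drawn on oxygen. At its centre stands an unlabelled carbon, doubly bonded to that oxygen, which carries one hydrogen. Two alkenyl arms are attached to this central carbon. One arm begins at C7, which carries a fluorine atom and is doubly bonded to the methylene carbon C2. The other begins at C1, which carries a trifluoromethyl group and is doubly bonded to the methylene carbon C3. C2 and C3 thus stand at the two ends of an open chain of five carbons: C2, C7, the central carbon, C1 and C3. Each end carries two hydrogens and no other group, and in the reactant no bond joins the two ends.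

The one new bond of the step lies between these ends: C2-C3 forms. C2-C7 drops to a single bond, and C1-C3 drops to a single bond. No atom leaves the molecule, so reactant and product are isomers of the same overall charge.

The product `OC1=[C:1](C(F)(F)F)[CH2:3][CH2:2][C+:7]1F` has a new five-membered carbon ring. Its former central carbon now bears a hydroxyl group, joined by a carbon-oxygen bond drawn single, and has a new double bond to C1. C2 and C3 are now adjacent ring methylene groups, and the positive charge is drawn on C7, next to its fluorine atom.

In this class one molecule passes through the saddle point; level, geometries and harmonic frequencies: B3LYP-D3(BJ)/def2-SVP, gas phase; both barriers count from the reactant at its lowest located minimum. Added here is the change in zero-point energy, the energy that a molecule's vibrations keep even at absolute zero. A correction of -0.7 kcal/mol leads from 19.3 kcal/mol in electronic energy to 18.6 kcal/mol with zero-point energy. In the 133 reactions counted for this class the median correction is -0.8 kcal/mol, four in five from -1.0 kcal/mol to -0.5 kcal/mol. A margin of 0.3 kcal/mol around the electronic barrier less 0.8 kcal/mol took in at least four in five of these reactions: keep it for a further reaction. Here: 18.5 kcal/mol with the median correction, 18.6 kcal/mol by the calculation: 0.1 kcal/mol apart, inside the margin.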